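`c1csc([C:8]#[N+:6][O-:1])c1.COC(=O)[C:5](Cl)=[CH2:2]`

Note for later: the barrier numbers for this step. Ring first: C8, N6, O1, C2 and C5 are the five atoms in which the bonds change, in `c1csc([C:8]#[N+:6][O-:1])c1.COC(=O)[C:5](Cl)=[CH2:2]>>COC(=O)[C@@:5]1(Cl)[C:8](c2cccs2)=[N:6][O:1][CH2:2]1`. On the left, `[O-:1][N+:6]#[C:8]c1cccs1` has the chain C8, N6, O1, with a formal plus charge on N6 and a formal minus charge on O1, and the thiophene ring stands on C8. Its partner `[CH2:2]=[C:5](Cl)C(=O)OC` has the double bond C5-C2; C5 bears the chlorine and the ester group, and C2 is the methylene end. Two bonds form: C8-C5 and O1-C2. C5-C2 drops to a single bond. C8-N6 is drawn triple in the reactant and double in `COC(=O)[C@]1(Cl)CON=C1c1cccs1`, and the formal charges are gone there.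

As drawn, from left to right, this step is a 1,3-dipolar cycloaddition of a nitrile oxide to an alkene.

At the saddle point the ester group on C5 is s-cis: its carbonyl oxygen stands on the same side of its bond to C5 as the double bond C5-C2.

Open points: how high is the saddle point, what happens to that number when the level changes on the same geometries, what does a continuum solvent do to it, and where does the step end?

One saddle point can carry several barrier numbers, all correct. Convention first: here the level is ωB97M-V/def2-TZVP//B3LYP-D3(BJ)/def2-SVP in the gas phase, energies are told in electronic energy and a barrier is measured from the separated molecules, save where something else is named. On that footing the step has a barrier of 10.1 kcal/mol at ωB97M-V/def2-TZVP//B3LYP-D3(BJ)/def2-SVP in the gas phase, in electronic energy, above the separated molecules.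

Same saddle point, other levels: what do they give? Level after level on the same structures (the saddle point and the minima on both sides, from B3LYP-D3(BJ)/def2-SVP), the barrier in electronic energy above the separated molecules in the gas phase reads 5.3 kcal/mol at B3LYP-D3(BJ)/def2-SVP, 5.9 kcal/mol at PBE0-D3(BJ)/def2-SVP, 9.2 kcal/mol at PBE0-D3(BJ)/def2-TZVP, 10.4 kcal/mol at ωB97X-D/def2-SVP and 10.1 kcal/mol at ωB97M-V/def2-TZVP. Each of those can go against the level that made the geometries. With B3LYP-D3(BJ)/def2-SVP as the reference, PBE0-D3(BJ)/def2-SVP//B3LYP-D3(BJ)/def2-SVP moves the barrier, counted from the separated molecules, by no more than 0.6 kcal/mol, in electronic energy in the gas phase: the two values count as about the same. Next, with B3LYP-D3(BJ)/def2-SVP as the reference, PBE0-D3(BJ)/def2-TZVP//B3LYP-D3(BJ)/def2-SVP gives a barrier, counted from the separated molecules, that is 3.9 kcal/mol higher, in electronic energy in the gas phase. And for the third shift, with B3LYP-D3(BJ)/def2-SVP as the reference, ωB97X-D/def2-SVP//B3LYP-D3(BJ)/def2-SVP gives a barrier, counted from the separated molecules, that is 5.1 kcal/mol higher, in electronic energy in the gas phase.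

Now the medium. Going from the gas phase to a conductor-like polarizable continuum model of acetonitrile at B3LYP-D3(BJ)/def2-SVP, in electronic energy, raises the barrier, counted from the separated molecules, by 1.4 kcal/mol. For the same solvent, going from the gas phase to the SMD (solvation model based on density) continuum model of acetonitrile at B3LYP-D3(BJ)/def2-SVP, in electronic energy, raises the barrier, counted from the separated molecules, by 1.3 kcal/mol. Then the other solvent. Going from the gas phase to a conductor-like polarizable continuum model of toluene at B3LYP-D3(BJ)/def2-SVP, in electronic energy, moves the barrier, counted from the separated molecules, by 0.8 kcal/mol: the two values count as about the same. With its second model, going from the gas phase to the SMD (solvation model based on density) continuum model of toluene at B3LYP-D3(BJ)/def2-SVP, in electronic energy, raises the barrier, counted from the separated molecules, by 1.7 kcal/mol.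

Where does the step lead? The product carries a ring of five atoms, with the chlorine and the ester group on one ring carbon. The path has a reaction energy of -30.3 kcal/mol at B3LYP-D3(BJ)/def2-SVP in the gas phase, in electronic energy, between the minima at the two ends of the path. The path also shows a reaction energy of -39.3 kcal/mol at ωB97M-V/def2-TZVP//B3LYP-D3(BJ)/def2-SVP in the gas phase, in electronic energy, between the minima at the two ends of the path.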